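How does this nitrone add to this alkyne, and how high is the climb on the way?

Two bonds have to be made in `C1CC1[N+:5](=[CH2:2])[O-:7].C[C:9]#[C:1]C1OCCO1>>C[C:9]1=[C:1](C2OCCO2)[O:7][N:5](C2CC2)[CH2:2]1`: C2-C9 and O7-C1. Nothing has to break outright. C2-N5 drops to a single bond. C9-C1 is a triple bond on the left of the arrow and a double bond on the right.

Let us read the atoms off the drawing. C2 is the methylene carbon, bonded to N5. N5 also carries O7 and a cyclopropyl ring of three carbons. N5 has the formal positive charge and O7 the formal negative charge. In the other molecule, C9 carries a methyl group, and C1 carries a dioxolane, a five-membered ring with two oxygens. The drawn product pairs the atoms: C2 is bonded to C9, and O7 is bonded to C1. The new ring holds C2, N5, O7, C1 and C9, which makes five atoms. The formal charges on N5 and O7 are gone from the product as drawn. That ring keeps the cyclopropyl group on N5, the methyl group on C9 and the dioxolane on C1.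

As drawn, from left to right, this step is a 1,3-dipolar cycloaddition of a nitrone to an alkyne.

We need two conventions for the numbers. Here the level is B3LYP-D3(BJ)/def2-SVP in the gas phase, energies are told in electronic energy and a barrier is measured from the complex of the two partners, save where something else is named. Also, bond orders are Wiberg bond orders in the IAO basis and charges are IAO charges.

Now walk the path from the reactant end, through the stretch in which the bonds change, and keep your eye on C2-C9 and O7-C1. 27% into the stretch of the path in which the bonds change, the electronic energy at B3LYP-D3(BJ)/def2-SVP in the gas phase stands at 13.0 kcal/mol above the complex of the two partners; C2-C9 is 2.38 Å long (bond order 0.17), O7-C1 is 2.27 Å long (0.16).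

Where does the transition state lie on this stretch? 42% of the stretch of the path in which the bonds change lies before the transition state.

How high is the transition state? The climb comes out as a 15.6 kcal/mol barrier at B3LYP-D3(BJ)/def2-SVP in the gas phase, in electronic energy, above the complex of the two partners. Beside it stands an 18.7 kcal/mol barrier at ωB97M-V/def2-TZVP//B3LYP-D3(BJ)/def2-SVP in the gas phase, in electronic energy, above the complex of the two partners.

Is the transition state early or late? Early or late is judged here by the bond orders: on average the two forming bonds have come 33% of their way at the transition state (early under 40%, late over 60%), which makes it early; the place on the way, in per cent of the stretch, is a second measure. The path runs in one stage.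

Now look again at C2 and C9, and at O7 and C1. 51% into the stretch of the path in which the bonds change, the electronic energy at B3LYP-D3(BJ)/def2-SVP in the gas phase stands at 14.3 kcal/mol above the complex of the two partners; C2-C9 is 2.02 Å long (bond order 0.50), O7-C1 is 2.05 Å long (0.40).

The point at 51% of that stretch is not the path's end: its energy stands 54.4 kcal/mol above the minimum at the product end of the path. For the whole step, the calculation finds a reaction energy of -40.1 kcal/mol at B3LYP-D3(BJ)/def2-SVP in the gas phase, in electronic energy, between the minima at the two ends of the path.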